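A: Take `C[C:1](/[CH:7]=[CH:2]\[CH:5]=[C:10](\Cl)[CH:8]=[CH2:9])=[CH2:11]>>C/[C:1]1=[CH:7]/[CH:2]=[CH:5]\[C:10](Cl)=[CH:8]/[CH2:9][CH2:11]1`. C9-C11 is the new bond, and no bond breaks outright. C8-C10, C5-C2 and C7-C1 each rise to a double bond. C9-C8, C10-C5, C2-C7 and C1-C11 each drop to a single bond.

B: So the open chain closes to an eight-membered ring, with the chlorine on C10 and the methyl group on C1. What class of step is this?

A: The step drawn here, read from left to right, is an 8 pi electrocyclic ring closure of an octatetraene. The barrier is counted from the lowest conformer of the tetraene; the reactant end of the computed path is a coiled form of the chain that lies above that conformer, so a height counted from that end is smaller and is not the barrier of the reaction.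

B: Where do the structures come from?

A: The saddle point and the minima on both sides were optimised at B3LYP-D3(BJ)/def2-SVP. Every other level is a single point on those geometries. Unless something else is named, an energy here is an electronic energy at B3LYP-D3(BJ)/def2-SVP in the gas phase and a barrier is counted from the reactant at its lowest located minimum.

B: Then three things are open. What does each other level do to the barrier? How high is the barrier at each level? And what reaction energy belongs to each?

A: Shifts come first. Staying with the same basis set, with B3LYP-D3(BJ)/def2-SVP as the reference, B3LYP/def2-SVP//B3LYP-D3(BJ)/def2-SVP gives a barrier, counted from the reactant at its lowest located minimum, that is 3.4 kcal/mol higher, in electronic energy in the gas phase.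

B: And with the other basis set?

A: Here with B3LYP-D3(BJ)/def2-SVP as the reference, PBE0-D3(BJ)/def2-TZVP//B3LYP-D3(BJ)/def2-SVP moves the barrier, counted from the reactant at its lowest located minimum, by no more than 0.2 kcal/mol, in electronic energy in the gas phase: the two values count as about the same.

B: The next level?

A: For this one, with B3LYP-D3(BJ)/def2-SVP as the reference, ωB97M-V/def2-TZVP//B3LYP-D3(BJ)/def2-SVP gives a barrier, counted from the reactant at its lowest located minimum, that is 3.1 kcal/mol higher, in electronic energy in the gas phase.

B: That leaves one level.

A: In the calculation, with B3LYP-D3(BJ)/def2-SVP as the reference, ωB97X-D/def2-TZVP//B3LYP-D3(BJ)/def2-SVP gives a barrier, counted from the reactant at its lowest located minimum, that is 2.4 kcal/mol higher, in electronic energy in the gas phase.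

B: Now the barriers themselves, in the same order.

A: Starting from the geometry's own level, on the geometries optimised at B3LYP-D3(BJ)/def2-SVP, the saddle point's and those of the minima on both sides, the barrier in electronic energy above the reactant at its lowest located minimum in the gas phase comes to 11.6 kcal/mol at B3LYP-D3(BJ)/def2-SVP, 15.0 kcal/mol at B3LYP/def2-SVP, 11.4 kcal/mol at PBE0-D3(BJ)/def2-TZVP, 14.7 kcal/mol at ωB97M-V/def2-TZVP and 14.0 kcal/mol at ωB97X-D/def2-TZVP.

B: What about the two ends of the step, the tetraene and the eight-membered ring?

A: The calculation gives a -14.3 kcal/mol reaction energy between the reactant and the product, each at its lowest located minimum, in electronic energy at B3LYP-D3(BJ)/def2-SVP in the gas phase. Next in the same order comes a -11.6 kcal/mol reaction energy between the reactant and the product, each at its lowest located minimum, in electronic energy at B3LYP/def2-SVP//B3LYP-D3(BJ)/def2-SVP in the gas phase. For the closure of the ring there is then a -17.3 kcal/mol reaction energy between the reactant and the product, each at its lowest located minimum, in electronic energy at PBE0-D3(BJ)/def2-TZVP//B3LYP-D3(BJ)/def2-SVP in the gas phase. The fourth entry is a -18.1 kcal/mol reaction energy between the reactant and the product, each at its lowest located minimum, in electronic energy at ωB97M-V/def2-TZVP//B3LYP-D3(BJ)/def2-SVP in the gas phase. The series closes with a -17.9 kcal/mol reaction energy between the reactant and the product, each at its lowest located minimum, in electronic energy at ωB97X-D/def2-TZVP//B3LYP-D3(BJ)/def2-SVP in the gas phase.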